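`C[C:3](=[O:8])[CH:1]=[C:5]=[O:9].C[Si](C)(C)[C:10]#[CH:2]>>C[Si](C)(C)[c:10]1[o:8][c:3](C)[cH:1][c:5](=[O:9])[cH:2]1`

`Cl[C:3]([CH:1]=[C:5]=[O:9])=[O:8].C[Si](C)(C)[C:10]#[CH:2]>>C[Si](C)(C)[c:10]1[o:8][c:3](Cl)[cH:1][c:5](=[O:9])[cH:2]1`

The pair shown is made of two reactions of a single class: from left to right as drawn, a [4+2] cycloaddition of an alpha-oxoketene with an alkyne to a 4H-pyran-4-one each time.

The methyl member and the chloro member share one left-hand partner, the alkyne whose C10 carries a trimethylsilyl group and whose C2 carries a hydrogen. The second left-hand molecule in each is an open chain: O8 is double-bonded to C3, C3 is singly bonded to C1, and C1 is double-bonded to C5, which is double-bonded to O9. The right-hand side of each reaction holds one molecule, with a six-membered ring of one oxygen and five carbons. That ring runs through O8, C3, C1, C5, C2 and C10, and O9 stands outside it on C5. Two bonds form in both reactions, O8-C10 and C5-C2, and no bond breaks. O8-C3 and C1-C5 each drop to a single bond, and C3-C1 rises to a double bond. C10-C2 is a triple bond on the left-hand side and a double bond in the ring. The one group changed is the substituent on C3: a methyl group in the methyl member, a chlorine atom in the chloro member. On the left-hand side it sits on C3, an atom whose bonds to O8 and C1 change order. On the right-hand side it sits on that same ring carbon, next to O8, which carries the new bond to C10.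

The structures of reactants and products were optimised once, at B3LYP-D3(BJ)/def2-SVP, and both levels use them; a reaction energy is, for both members, the difference between the separate, relaxed molecules of the two sides, left-hand side subtracted from right-hand side; reaction energies are ranked with their signs, the more negative being the lower, and not ranked at 1.0 kcal/mol or less apart; gas phase and electronic energy are common to the four reaction energies.

The methyl member has a reaction energy of -56.6 kcal/mol at B3LYP-D3(BJ)/def2-SVP, the chloro member one of -44.6 kcal/mol: a difference of 12.0 kcal/mol, and the methyl member lies lower.

At ωB97M-V/def2-TZVP, -49.1 kcal/mol is computed as the reaction energy of the methyl member, -39.3 kcal/mol as that of the chloro member; the difference comes to 9.8 kcal/mol, and the lower value belongs to the methyl member.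

On paper, the chloro member's reaction forwards and the methyl member's backwards add up to an exchange, whose energy is the chloro member's reaction energy less the methyl member's.

On going from B3LYP-D3(BJ)/def2-SVP to ωB97M-V/def2-TZVP the reaction energy of the methyl member shifts by +7.5 kcal/mol, the one of the chloro member by +5.3 kcal/mol; with its sign, the difference is +12.0 kcal/mol before and +9.8 kcal/mol after the change, 2.2 kcal/mol apart.

For 333 pairs from 229 reactions of the class, the median shift of a reaction energy is 6.0 kcal/mol in size, the median change of a difference 0.6 kcal/mol; eight in ten differences change by 1.4 kcal/mol or less; 217 pairs can be ranked at B3LYP-D3(BJ)/def2-SVP, and at ωB97M-V/def2-TZVP the ranking is unchanged in 194, reversed in none and lost, as too close, in 23; this pair is part of that count.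

Looking ahead to the next pair of this class, no correction is applied: the difference at B3LYP-D3(BJ)/def2-SVP is taken over at ωB97M-V/def2-TZVP, and eight times out of ten that misses by 1.4 kcal/mol or less; in 194 of the 217 ranked pairs the lower member stays the same; the 0.6 kcal/mol of a difference compares with 6.0 kcal/mol for a reaction energy on its own: at least double; agreement between the two settings is counted; the accuracy of either level is a separate matter.

Held against that rule, this pair's difference changes by 2.2 kcal/mol, outside the rule's 1.4 kcal/mol; at B3LYP-D3(BJ)/def2-SVP as at ωB97M-V/def2-TZVP, the lower reaction energy belongs to the methyl member.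

How often such an estimate holds was counted on some computed cases of the class; for further cases it may hold less often.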